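`o1[cH:6][cH:9][cH:2][cH:5]1.COC(=O)[C:1](F)=[CH2:4]`

Two new bonds have to be made here, C6-C4 and C5-C1, and both link the ring carbons next to the oxygen of `o1[cH:6][cH:9][cH:2][cH:5]1` to the two alkene carbons of `COC(=O)[C:1](F)=[CH2:4]`. C1 carries the fluorine and the ester group; C4 is the plain methylene end. In the same step C4-C1 drops to a single bond. Inside the five-membered ring, C6-C9 drops to a single bond, C2-C5 drops to a single bond, and C9-C2 rises to a double bond. What comes out is the oxygen-bridged bicycle `COC(=O)[C@]1(F)C[C@H]2C=C[C@@H]1O2`. At the saddle point the reacting atoms form a ring of six, and the approach located is the exo one.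

For anyone planning to use such a result, the practical question is the height of the climb. A second question comes with it. The saddle point and the minima on both sides were optimised once only, and every other level is a single-point energy on those structures. How does the barrier of this one step differ when the level is changed?

Before any energy, the convention: the level is B3LYP-D3(BJ)/def2-SVP in the gas phase and the energies are given in electronic energy, unless something else is named; a barrier is counted from the separated molecules.

The shifts are taken starting from that level, beginning with the same basis set. For the variant that leaves out the dispersion term, in electronic energy in the gas phase, the change from B3LYP-D3(BJ)/def2-SVP to B3LYP/def2-SVP//B3LYP-D3(BJ)/def2-SVP raises the barrier, counted from the separated molecules, by 7.7 kcal/mol. With the basis set kept, in electronic energy in the gas phase, the change from B3LYP-D3(BJ)/def2-SVP to PBE0-D3(BJ)/def2-SVP//B3LYP-D3(BJ)/def2-SVP lowers the barrier, counted from the separated molecules, by 3.6 kcal/mol. Then the basis set is exchanged, and in electronic energy in the gas phase, the change from B3LYP-D3(BJ)/def2-SVP to B3LYP-D3(BJ)/def2-TZVP//B3LYP-D3(BJ)/def2-SVP raises the barrier, counted from the separated molecules, by 3.9 kcal/mol. For another level with that same basis set, in electronic energy in the gas phase, the change from B3LYP-D3(BJ)/def2-SVP to M06-2X/def2-TZVP//B3LYP-D3(BJ)/def2-SVP raises the barrier, counted from the separated molecules, by 4.0 kcal/mol. For the remaining level, in electronic energy in the gas phase, the change from B3LYP-D3(BJ)/def2-SVP to ωB97X-D/6-311+G(d,p)//B3LYP-D3(BJ)/def2-SVP raises the barrier, counted from the separated molecules, by 4.2 kcal/mol.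

Now the barriers themselves. The geometry's own level yields a 16.3 kcal/mol barrier in electronic energy above the separated molecules at B3LYP-D3(BJ)/def2-SVP in the gas phase. The single point that leaves out the dispersion term comes to a 24.0 kcal/mol barrier in electronic energy above the separated molecules at B3LYP/def2-SVP//B3LYP-D3(BJ)/def2-SVP in the gas phase. Next stands a 12.8 kcal/mol barrier in electronic energy above the separated molecules at PBE0-D3(BJ)/def2-SVP//B3LYP-D3(BJ)/def2-SVP in the gas phase. The exchanged basis set brings a 20.2 kcal/mol barrier in electronic energy above the separated molecules at B3LYP-D3(BJ)/def2-TZVP//B3LYP-D3(BJ)/def2-SVP in the gas phase. Beside it the calculation has a 20.3 kcal/mol barrier in electronic energy above the separated molecules at M06-2X/def2-TZVP//B3LYP-D3(BJ)/def2-SVP in the gas phase. The list of barriers closes with a 20.6 kcal/mol barrier in electronic energy above the separated molecules at ωB97X-D/6-311+G(d,p)//B3LYP-D3(BJ)/def2-SVP in the gas phase.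

What does the product side look like? At the geometry's own level the step has a -8.7 kcal/mol reaction energy in electronic energy between the separate, relaxed molecules of the two sides at B3LYP-D3(BJ)/def2-SVP in the gas phase. The dispersion-free single point comes out as a -1.4 kcal/mol reaction energy in electronic energy between the separate, relaxed molecules of the two sides at B3LYP/def2-SVP//B3LYP-D3(BJ)/def2-SVP in the gas phase. Then comes a -17.2 kcal/mol reaction energy in electronic energy between the separate, relaxed molecules of the two sides at PBE0-D3(BJ)/def2-SVP//B3LYP-D3(BJ)/def2-SVP in the gas phase. The next single point has a -3.9 kcal/mol reaction energy in electronic energy between the separate, relaxed molecules of the two sides at B3LYP-D3(BJ)/def2-TZVP//B3LYP-D3(BJ)/def2-SVP in the gas phase. After it stands a -9.8 kcal/mol reaction energy in electronic energy between the separate, relaxed molecules of the two sides at M06-2X/def2-TZVP//B3LYP-D3(BJ)/def2-SVP in the gas phase. The remaining entry is a -12.5 kcal/mol reaction energy in electronic energy between the separate, relaxed molecules of the two sides at ωB97X-D/6-311+G(d,p)//B3LYP-D3(BJ)/def2-SVP in the gas phase.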